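`O=[CH:9][C@@:1]1(CO)[NH:7][CH2:6]1`

The ring of atoms in which the bonds change holds four atoms at the saddle point, C1, N7, C6 and C9, and the step as drawn is `O=[CH:9][C@@:1]1(CO)[NH:7][CH2:6]1>>[H]/[N:7]=[C:1](/CO)[CH2:6][CH:9]=O`. This step is classed by the bonds that change in it: a carbon-carbon bond forms, a carbon-carbon bond breaks, a carbon-nitrogen bond breaks and a carbon-nitrogen single bond becomes a double bond; the other members are steps that start from one molecule, taken from two public data sets and computed anew, that share this pattern. Membership goes by the changing bonds and by which of them share an atom, not by what else the molecule bears; the largest member has 10 non-hydrogen atoms. The reactant is an aziridine: C1, N7 and C6 close a three-membered ring. N7 bears one hydrogen, and C6 bears two. C1 bears no hydrogen; beyond its two ring bonds it carries the aldehyde carbon C9 and a hydroxymethyl group, and the drawing gives this carbon a defined configuration. C9 bears one hydrogen and a double bond to oxygen. Two bonds break in this step. C1-C9, the bond that holds the aldehyde group on the ring, is lost, and C6-N7, a side of the three-membered ring, breaks. One new bond appears: C6-C9 forms, joining the aldehyde carbon to the ring's methylene carbon. C1-N7 rises to a double bond. The product is an open-chain imine with a new double bond between C1 and N7: N7 bears a single hydrogen, C1 bears the hydroxymethyl group and C6, and C6 is now a methylene link to the aldehyde carbon C9. Both barriers count from the minimum at the reactant end of the path, at B3LYP-D3(BJ)/def2-SVP, with geometries and harmonic frequencies of that level, as an ideal gas at 298.15 K and 1 atm; in this class one molecule passes through the saddle point. Zero-point energy, thermal enthalpy and entropy all change on the way up; the first two changes, and minus the temperature times the third, make the electronic barrier a free energy of activation. -2.9 kcal/mol: that is the correction of this step, whose barrier is 79.8 kcal/mol in electronic energy and 76.9 kcal/mol in free energy. Four in five of 151 counted steps of the class show a correction from -4.1 kcal/mol to -1.5 kcal/mol, median -3.0 kcal/mol; this step's correction lies inside that range. For a further step of the class: its electronic barrier less 3.0 kcal/mol, margin 1.5 kcal/mol: enough in at least four of five counted steps. For this step the median correction gives 76.8 kcal/mol, the computed barrier 76.9 kcal/mol: a gap of 0.1 kcal/mol, inside the margin.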